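`[CH2:3]=[N+:2]=[N-:5].COC(=O)C1=CC(=O)[CH:6]=[CH:1]C1=O`

Let us draw the ring in which the bonds change: at the saddle point the reacting atoms C1, C3, N2, N5 and C6 make a ring of five. Three of them come from `[CH2:3]=[N+:2]=[N-:5]`, where the methylene carbon C3 is joined to N2 and N2 to the terminal N5. The other two, C1 and C6, are the unsubstituted alkene carbons of `COC(=O)C1=CC(=O)[CH:6]=[CH:1]C1=O`, each with a ring carbonyl group next to it; the other alkene of that six-membered ring carries the methyl ester group and stays as it is.

Now we read the change off the drawing. C3-C1 forms. N5-C6 forms. C3-N2 drops to a single bond and so does C1-C6. What we end with is `COC(=O)C1=CC(=O)[C@H:6]2[N:5]=[N:2][CH2:3][C@H:1]2C1=O`, a new ring fused along C1-C6 to the old one, with one hydrogen on each of the two fusion carbons.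

All the structures we use, the saddle point and the minima on both sides of it, were optimised at B3LYP-D3(BJ)/def2-SVP; every other level we bring in is a single point on those structures. Two things are open. How high is the barrier at each level? And how many kilocalories lie between the geometry's own level and each of the others?

Before any energy goes on the board, we fix our convention: unless something else is named, an energy here is an electronic energy at B3LYP-D3(BJ)/def2-SVP in the gas phase, and a barrier is counted from the separated molecules.

For the climb from the two separate molecules, the barrier in electronic energy above the separated molecules in the gas phase, always with the saddle point and the minima on both sides as optimised at B3LYP-D3(BJ)/def2-SVP, comes to 3.9 kcal/mol at B3LYP-D3(BJ)/def2-SVP, 10.2 kcal/mol at B3LYP/6-31G(d), 6.1 kcal/mol at B3LYP-D3(BJ)/def2-TZVP, 8.4 kcal/mol at M06-2X/def2-TZVP, 3.9 kcal/mol at PBE0-D3(BJ)/def2-TZVP and 6.6 kcal/mol at ωB97X-D/6-311+G(d,p).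

The reaction energies get their own corner of the board. The geometry's own level yields a reaction energy of -26.5 kcal/mol in electronic energy between the separate, relaxed molecules of the two sides at B3LYP-D3(BJ)/def2-SVP in the gas phase. We write beside it a reaction energy of -24.0 kcal/mol in electronic energy between the separate, relaxed molecules of the two sides at B3LYP/6-31G(d)//B3LYP-D3(BJ)/def2-SVP in the gas phase. Keeping our order of names, next is a reaction energy of -22.2 kcal/mol in electronic energy between the separate, relaxed molecules of the two sides at B3LYP-D3(BJ)/def2-TZVP//B3LYP-D3(BJ)/def2-SVP in the gas phase. Then we have a reaction energy of -28.7 kcal/mol in electronic energy between the separate, relaxed molecules of the two sides at M06-2X/def2-TZVP//B3LYP-D3(BJ)/def2-SVP in the gas phase. After that stands a reaction energy of -32.6 kcal/mol in electronic energy between the separate, relaxed molecules of the two sides at PBE0-D3(BJ)/def2-TZVP//B3LYP-D3(BJ)/def2-SVP in the gas phase. The row ends with a reaction energy of -32.6 kcal/mol in electronic energy between the separate, relaxed molecules of the two sides at ωB97X-D/6-311+G(d,p)//B3LYP-D3(BJ)/def2-SVP in the gas phase.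

Now the shifts of the barrier, each against the level of the geometry, in the same order of levels. Going from B3LYP-D3(BJ)/def2-SVP to B3LYP/6-31G(d)//B3LYP-D3(BJ)/def2-SVP, in electronic energy in the gas phase, raises the barrier, counted from the separated molecules, by 6.3 kcal/mol. Going from B3LYP-D3(BJ)/def2-SVP to B3LYP-D3(BJ)/def2-TZVP//B3LYP-D3(BJ)/def2-SVP, in electronic energy in the gas phase, raises the barrier, counted from the separated molecules, by 2.2 kcal/mol. Going from B3LYP-D3(BJ)/def2-SVP to M06-2X/def2-TZVP//B3LYP-D3(BJ)/def2-SVP, in electronic energy in the gas phase, raises the barrier, counted from the separated molecules, by 4.6 kcal/mol. Going from B3LYP-D3(BJ)/def2-SVP to PBE0-D3(BJ)/def2-TZVP//B3LYP-D3(BJ)/def2-SVP, in electronic energy in the gas phase, moves the barrier, counted from the separated molecules, by 0.0 kcal/mol, which counts as about the same. Going from B3LYP-D3(BJ)/def2-SVP to ωB97X-D/6-311+G(d,p)//B3LYP-D3(BJ)/def2-SVP, in electronic energy in the gas phase, raises the barrier, counted from the separated molecules, by 2.7 kcal/mol.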